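Start with what the drawing gives. The ring alkene `FC(F)[C:8]1=[CH:2]CCC1` has a difluoromethyl group on C8, and the other end of its double bond, C2, carries one hydrogen. Three methylene groups complete a five-membered ring. The other molecule, `[CH:1]#[N+:6][CH2-:4]`, is a chain of three heavy atoms: C1 bears a single hydrogen and is triply bonded to N6, N6 in the middle carries a formal plus charge, and C4 is a methylene end with a formal minus charge. No other group sits on any of those three atoms.

Both ends of the chain have to bond to the two ends of the alkene, and there are two ways to line them up. On path 1, C1-C8 forms and C4-C2 forms: `[CH:1]#[N+:6][CH2-:4].FC(F)[C:8]1=[CH:2]CCC1>>FC(F)[C@:8]12CCC[C@H:2]1[CH2:4][N:6]=[CH:1]2`. That gives `FC(F)[C@@:8]12[CH:1]=[N:6][CH2:4][C@@H:2]1CCC2`, with the imine carbon C1 bonded to the carbon that bears the difluoromethyl group. On path 2, C1-C2 forms and C4-C8 forms: `[CH:1]#[N+:6][CH2-:4].FC(F)[C:8]1=[CH:2]CCC1>>FC(F)[C@@:8]12CCC[C@@H:2]1[CH:1]=[N:6][CH2:4]2`. That gives `FC(F)[C@@:8]12CCC[C@@H:2]1[CH:1]=[N:6][CH2:4]2`, with the methylene carbon C4 on that same carbon. On either path the ring double bond C8-C2 drops to a single bond, the triple bond C1-N6 drops to a double bond, and C8 ends up with four carbon neighbours. Which way round does the chain go on?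

The forecaster reasoned that the three-atom chain would lend electrons to the ring alkene. It reasoned that C1 would do the main share of the lending and that C2 would be the best place to receive them. The forecaster pictured C1 reaching for C2 as the leading contact, and it thought that C4 would close onto C8 at a longer distance. It judged that the difluoromethyl group would cost little at that longer contact. The forecaster argued that path 1 would mismatch the two partners. It reasoned that C1 would there have to bond right beside the difluoromethyl group on C8. The forecaster expected that path 2 would have the lower barrier.

Unless something else is named, an energy here is an electronic energy at ωB97M-V/def2-TZVP on geometries from B3LYP-D3(BJ)/def2-SVP in the gas phase and a barrier is counted from the separated molecules. The blind forecast that path 2 would have the lower barrier does not hold: the barrier in electronic energy above the separated molecules at ωB97M-V/def2-TZVP//B3LYP-D3(BJ)/def2-SVP in the gas phase on path 1, 6.7 kcal/mol, and that on path 2, 6.1 kcal/mol, are about the same.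

Set side by side as a gap, the barrier in electronic energy above the separated molecules at ωB97M-V/def2-TZVP//B3LYP-D3(BJ)/def2-SVP in the gas phase of path 2 and that of path 1 lie 0.6 kcal/mol apart, which counts as about the same. Path 2 and path 1 lie too close to name a winner.

The two products are the next thing to compare. The reaction energy in electronic energy between the separate, relaxed molecules of the two sides at ωB97M-V/def2-TZVP//B3LYP-D3(BJ)/def2-SVP in the gas phase on path 1, -77.8 kcal/mol, and that on path 2, -78.6 kcal/mol, are about the same.

Now the saddle points themselves, where a chemist looks for anything that tells the two orientations apart. By bond order is meant the Wiberg bond order in the IAO basis, by charge the IAO charge, at B3LYP-D3(BJ)/def2-SVP. The transition state is early in both paths. C4-C2 and C1-C8 are about equally far along at the transition state of path 1, and at the transition state of path 2, C1-C2 and C4-C8 are about equally far along. The two paths are about the same in the mean share of their change in bond order that the two forming bonds have made, the charge on C1, the charge on C4 and the synchronicity, all at the transition state.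

That leaves the two alkene carbons, the atoms that change partners between the paths. Path 1 shows C2 with a charge of -0.17 e at the transition state of path 1 and C8 with a charge of -0.04 e. Path 2 has C2 with a charge of -0.13 e at the transition state of path 2 beside C8 with a charge of -0.08 e.

A last look goes to the energies from the method that supplied the geometries. The barrier in electronic energy above the separated molecules at B3LYP-D3(BJ)/def2-SVP in the gas phase on path 1, 3.4 kcal/mol, and that on path 2, 2.7 kcal/mol, are about the same.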